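`O=[C:6]1[CH2:7][C@:1](c2ccccc2)(c2ccccc2Cl)[O:4]1`

Two aryl groups sit on C1, a phenyl ring and a chlorophenyl ring with its chlorine on the carbon next to the point of attachment, and the other two neighbours of C1 are the ring oxygen O4 and the methylene carbon C7, as this reaction shows: `O=[C:6]1[CH2:7][C@:1](c2ccccc2)(c2ccccc2Cl)[O:4]1>>O=[C:6]=[O:4].Clc1ccccc1[C:1](c1ccccc1)=[CH2:7]`. As drawn, from left to right, this step is a loss of carbon dioxide from a beta-lactone ([2+2] cycloreversion to an alkene).

The reactant holds a four-membered ring. Going round it, one meets C1, O4, C6 and C7, and C7 is bonded back to C1. C6 is the carbonyl carbon: it carries an oxygen outside the ring by a double bond and O4 by a single bond, which makes the C6 and O4 pair an ester group tied into the ring. C7 is a plain methylene group with two hydrogens, standing between the carbonyl carbon C6 and C1. C1 bears no hydrogen. Its four different neighbours make it a stereocentre, and the drawing fixes its configuration.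

All four ring bonds change in this step. C7-C6 breaks, and C1-O4 breaks. C7-C1 rises to a double bond, and O4-C6 rises to a double bond. The bonds from C1 to the two aryl groups stay as drawn, and the chlorine stays on its ring.

One product is carbon dioxide, where C6 now bears two double-bonded oxygens, O4 being one of them. The other is an alkene with a new double bond: C1 bears the two aryl groups, C7 is a methylene end, and the stereocentre at C1 is gone.

Both barriers are electronic energies in the gas phase, counted from the reactant at its lowest located minimum, on geometries from B3LYP-D3(BJ)/def2-SVP. This step's barrier reads 32.4 kcal/mol at B3LYP/def2-SVP and 30.9 kcal/mol at B3LYP-D3(BJ)/def2-SVP, a move by -1.5 kcal/mol. For that change the class's median is -0.8 kcal/mol over 166 steps computed alike; eight of ten lie between -1.3 kcal/mol and -0.5 kcal/mol; this step lies under the lower end of that span. Add the class's median to a barrier at B3LYP/def2-SVP: in eight of ten or more of these steps the sum lay within 0.5 kcal/mol of the barrier at B3LYP-D3(BJ)/def2-SVP; on a next step of the class allow for as much. For this step the sum is 31.6 kcal/mol and the barrier at B3LYP-D3(BJ)/def2-SVP 30.9 kcal/mol: 0.7 kcal/mol apart, outside the allowance.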